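How high is the barrier when this molecule turns about its central link? Let us begin with the drawing, and keep the labels in view as we read it.

`c1cc(c(Br)cc1C(=O)N)NC(=O)C[S:9][c:1]1[n:3]([c:8]2[n:5]c(ncc2n1)Cl)-[c:6]1[cH:10]cc(c2ccc[cH:2][c:7]21)C1CC1`

The neural network potential OrbMol v2 provided both energies and geometries.

Take the drawing from its middle. N3 is a ring nitrogen of an imidazole fused to a pyrimidine, and that pyrimidine carries a chlorine. C6 is a carbon of a naphthalene, and a cyclopropyl group sits on the carbon facing C6 across the same ring. From S9 a chain leads through an amide to a benzene ring bearing a bromine and a primary amide, and that tail lies away from the moving bond. The bond N3-C6 holds the fused ring systems together, and it is the part that turns. Nothing forms or breaks along the way, and start and end are drawn alike.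

What happens here is a rotation about the bond that joins two aromatic rings, by way of the flat form.

Now look at the atoms flanking the moving bond. Around N3-C6, C1 bears a sulfur substituent, C8 belongs to a fused ring, C7 belongs to a fused ring and C10 bears a hydrogen. Keep in view that H2 sits on the ring carbon bonded to C7, and that N5 is the pyrimidine nitrogen bonded to C8. In the flat form C1 lines up with C10, and C8 with C7.

The drawing leaves some things open. How far does the bond turn on the way over? Which contacts tighten at the crossing? Does the bond itself respond? Do the ends differ in energy?

Follow the shape along the path. At the top the twist about N3-C6 comes to 6°; it is about 70° at the outset and about 75° at the finish. The torsion C1-N3-C6-C7 measures 169° at the top. Take the contacts next. On the edge where C1 faces C10, the closest contact at the top is S9···H10 at 2.20 Å. At the top, where C8 meets C7, N5···H2 is down to 2.14 Å. Then read the bond and its angle. N3-C6 reads 1.45 Å at the top, against 1.43 Å at the outset and 1.43 Å at the finish. The angle C1-N3-C6 is 127° at the outset, 125° at the top and 127° at the finish.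

Those are the shapes, and the energies come from the same calculation.

The potential was trained to match ωB97M-V with def2-TZVPD.

Now back to your question.

Barriers start from the first minimum, as gas-phase electronic energy.

The passage runs through a saddle point 25.0 kcal/mol above the start.

The barrier rests on one initial conformer.

The end minus the start is 0.1 kcal/mol, too little to call one the lower. Keep in mind the limit of this answer.

Only this passage was computed, not the one that brings C1 past C7.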